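The bonds to be made and broken are read from the drawn reaction, `[H]/N=[CH:4]\[C:8](=N\[H])[CH:3](C)[CH:7]=O>>C[CH:3]=[C:8]=N.[H]/N=[CH:4]\[CH:7]=O`. The steps of one class all share one pattern of changing bonds between the same elements; in this step a carbon-carbon bond forms, two carbon-carbon bonds break and a carbon-carbon single bond becomes a double bond; the members are steps that start from one molecule, taken from two public data sets and computed anew. The class takes in which changing bonds share an atom and leaves out all else in a structure; in size the members go up to 10 non-hydrogen atoms.

C7-C4 is the one bond that forms; C3-C7 and C8-C4 break, and C3-C8 rises to a double bond. The reactant is an open chain of four carbons, running C4, C8, C3, C7. C4 is a methine carbon that carries a doubly bonded imine nitrogen with its hydrogen and is joined to C8. C8 bears a second imine nitrogen with its hydrogen and has no hydrogen of its own. C3 is a methine carbon with the methyl group, and it stands between C8 and C7. C7 is the aldehyde carbon, with its doubly bonded oxygen. At the saddle point the reacting atoms form a ring of four atoms. The step splits the chain into two molecules. One is a ketenimine, in which C8 stands between its double bonds to C3 and to nitrogen, and C3 now bears the methyl group and one hydrogen. The other is a two-carbon imine aldehyde whose one carbon-carbon bond is the new C7-C4.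

Both barriers count from the minimum at the reactant end of the path, at B3LYP-D3(BJ)/def2-SVP in the gas phase, with geometries and harmonic frequencies of that level; in this class one molecule passes through the saddle point. To the electronic barrier is added the change in zero-point energy, the energy that a molecule's vibrations keep even at absolute zero. This step's barrier goes from 84.5 kcal/mol in electronic energy to 80.3 kcal/mol with zero-point energy: by -4.2 kcal/mol. The class is counted over 406 steps: their median correction is -2.8 kcal/mol, and four in five of them fall between -3.8 kcal/mol and -2.0 kcal/mol; the step told here lies under that range. An estimate for a further step of the class: its electronic barrier with 2.8 kcal/mol taken off, give or take 1.0 kcal/mol; at least four counted steps in five bear that out. Here: 84.5 kcal/mol less 2.8 kcal/mol leaves 81.7 kcal/mol, against 80.3 kcal/mol computed: 1.4 kcal/mol apart, outside the margin.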